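`[H]/N=[C:8]1/C[C:1](C)=[N:5]/[C:3]1=N/[H]`

Four atoms carry this step, and a sceptic begins by naming them: C1, N5, C3 and C8. At the transition state the reacting atoms form a ring of four atoms. The whole reaction is `[H]/N=[C:8]1/C[C:1](C)=[N:5]/[C:3]1=N/[H]>>[H]/N=[C:8]1/C[C:1]1(C)[N:5]=[C:3]=N`.

What do the drawings alone show? The reactant `[H]/N=[C:8]1/C[C:1](C)=[N:5]/[C:3]1=N/[H]` is a five-membered ring. In it C8 bears an imine group and is joined to C3, which bears an imine group of its own. C3 is joined to N5, and N5 is doubly bonded to C1, the carbon with the methyl group. A methylene carbon links C1 back to C8. The product `[H]/N=[C:8]1/C[C:1]1(C)[N:5]=[C:3]=N` holds a three-membered ring made of C8, the methylene carbon and C1. N5 now hangs outside that ring on C1, and C3 stands between two nitrogen atoms with a double bond to each.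

The list of changes can be read from these two drawings. C8-C1 forms. C3-C8 breaks. C1-N5 drops to a single bond, and C3-N5 rises to a double bond. C3 thus leaves C8 while staying on N5, and C8 takes up C1 in its place.

That much is bookkeeping, and it leaves several things open. How far apart are C8 and C1 where the bond changes begin? How high is the energy at that place? Where on the path does the transition state lie, and what do the two carbon-carbon contacts look like there? How high is the barrier?

Two conventions have to be fixed before any of this can be weighed. On the electronic side, charges are IAO charges and bond orders are Wiberg bond orders in the IAO basis. On the energetic side, energies are given in electronic energy at B3LYP-D3(BJ)/def2-SVP in the gas phase, unless something else is named, and a barrier is counted from the minimum at the reactant end of the path.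

Now to the reactant end of the path. The things to look at are the distance across the ring between C8 and C1, and the length of the bond that holds C3 to C8. The calculation finds that at 1% of the stretch of the path in which the bonds change the electronic energy at B3LYP-D3(BJ)/def2-SVP in the gas phase is 32.2 kcal/mol above the minimum at the reactant end of the path, with C8-C1 at 2.18 Å (bond order 0.04), C3-C8 at 1.63 Å (0.89).

What must be known next is the location of the saddle point. Along the computed path, the transition state lies at 59% of the stretch of the path in which the bonds change. By a second measure, judged by how far the bond changes have come, the transition state is central.

The same two contacts are the ones to inspect at that place, each with its length and its bond order. In the optimised path, at 59% of the stretch of the path in which the bonds change the electronic energy at B3LYP-D3(BJ)/def2-SVP in the gas phase is 86.6 kcal/mol above the minimum at the reactant end of the path, with C8-C1 at 1.89 Å (bond order 0.45), C3-C8 at 2.08 Å (0.33).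

A sceptic also asks where each of the two bonds passes its midpoint. For the forming bond, C8-C1 is half changed at 60% of the stretch of the path in which the bonds change. For the breaking bond, C3-C8 is half changed at 50% of that stretch.

Does any resting place interrupt the journey? On this count, the path has a single stage.

The last question is the height of the climb. The path itself yields a barrier in electronic energy above the minimum at the reactant end of the path at B3LYP-D3(BJ)/def2-SVP in the gas phase that comes to 86.6 kcal/mol. Does a second treatment of the same geometries give another figure? It returns a barrier in electronic energy above the minimum at the reactant end of the path at ωB97M-V/def2-TZVP//B3LYP-D3(BJ)/def2-SVP in the gas phase that comes to 89.3 kcal/mol.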